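`Fc1ccccc1[C:2]#[N+:9][S-:6].COC[C:8]#[CH:3]`

Step notes, starting from what the drawing shows at the reacting atoms: C2 carries a phenyl ring with a fluorine on the ring carbon next to the point of attachment, C8 carries a methoxymethyl group, and C3 carries one hydrogen. The reaction as drawn is `Fc1ccccc1[C:2]#[N+:9][S-:6].COC[C:8]#[CH:3]>>COC[c:8]1[s:6][n:9][c:2](-c2ccccc2F)[cH:3]1`. As drawn, from left to right, this step is a 1,3-dipolar cycloaddition of a nitrile sulfide to an alkyne.

Left side, one molecule at a time. The nitrile sulfide `Fc1ccccc1[C:2]#[N+:9][S-:6]` is a linear-drawn chain of three atoms: C2 is triple-bonded to N9, and N9 is singly bonded to S6. N9 has the formal positive charge and S6 the formal negative one. The alkyne `[CH:3]#[C:8]COC` is a small ether with a terminal triple bond, C3 being the end carbon; a methylene links C8 to the methoxy oxygen.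

Right side: `COCc1cc(-c2ccccc2F)ns1` is a neutral isothiazole, a five-membered ring of one sulfur, one nitrogen and three carbons. Both formal charges of the nitrile sulfide are gone in this drawing.

Two bonds form: C2-C3 joins the nitrile carbon to the end carbon of the alkyne, and S6-C8 joins the sulfur to the alkyne carbon that bears the methoxymethyl group. What disappears is the two triple bonds. C2-N9 is drawn triple on the left and double in the ring, and C3-C8 is likewise drawn triple on the left and double in the ring. The fluorophenyl ring ends up on the ring carbon bonded to nitrogen, and the methoxymethyl group on the ring carbon bonded to sulfur, with the ring hydrogen on C3 between them.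

A reaction energy is the difference between the separate, relaxed molecules of the two sides; only the level of the energy changes: the geometries are those of B3LYP-D3(BJ)/def2-SVP; all energies are electronic energies in the gas phase. From B3LYP-D3(BJ)/def2-SVP to B3LYP-D3(BJ)/def2-TZVP this step's reaction energy goes from -83.3 kcal/mol to -79.5 kcal/mol: a shift of +3.8 kcal/mol. For this class (396 counted steps), the shift has a median of +3.0 kcal/mol, eight of ten from +1.8 kcal/mol to +4.3 kcal/mol; among those counted, this step lies inside that span. On a further step of the class, add 3.0 kcal/mol to the value at B3LYP-D3(BJ)/def2-SVP, and the result estimates its reaction energy at B3LYP-D3(BJ)/def2-TZVP, with a margin of 1.3 kcal/mol, that span's farthest reach from its median; what the margin covers is the shift's spread among the counted steps, not the error of either level. On this step: -83.3 kcal/mol plus 3.0 kcal/mol gives -80.3 kcal/mol; at B3LYP-D3(BJ)/def2-TZVP the calculation gives -79.5 kcal/mol, 0.8 kcal/mol away, inside the margin.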